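The question: how high is the barrier for `C[N:3]1[C:2](=O)[CH2:7][C@@H:6]1c1ccoc1` to fall apart into `CN=C=O` and `C=Cc1ccoc1`, and how does that number depend on the level and the medium of the calculation?

The four-membered ring runs through N3, C2, C7 and C6. N3 bears a methyl group, C2 bears the carbonyl oxygen, C6 bears a furan ring and one hydrogen, and C7 is a methylene end with no substituent. The ring bonds C6-N3 and C7-C2 break, while C7-C6 and N3-C2 each rise to a double bond. Every substituent stays on its atom: the methyl group ends up on the isocyanate nitrogen, and the furan ring ends up on the alkene. As drawn, from left to right, this step is a [2+2] cycloreversion of a beta-lactam to an alkene and an isocyanate.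

From these structures one would expect the whole cost to lie in breaking the two ring bonds, and the two new pi systems should repay part of it. The opening of the four-membered ring should repay a further part. The forecaster reasoned that the furan ring should lower the barrier by delocalising the developing positive or radical character at C6. It reasoned that the methyl group on N3 should help a little by stabilising the incipient isocyanate. The forecaster concluded that breaking a carbon-nitrogen bond and a carbon-carbon bond would still keep the barrier high. For the reaction energy one would expect the conjugation of the vinyl group with the furan ring and the cumulated isocyanate to count in favour of the products. The loss of the four-membered ring should count the same way. Against this, the change of two sigma bonds into two pi bonds should be a net electronic cost. The forecaster judged the balance to be moderately uphill in electronic energy.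

What follows is electronic energy at ωB97M-V/def2-TZVP on geometries from B3LYP-D3(BJ)/def2-SVP in the gas phase wherever nothing else is named, with each barrier counted from the reactant at its lowest located minimum. For the saddle point of this step the calculation gives a barrier in electronic energy above the reactant at its lowest located minimum at ωB97M-V/def2-TZVP//B3LYP-D3(BJ)/def2-SVP in the gas phase that comes to 51.2 kcal/mol. The blind forecast of 43.0 kcal/mol for the barrier in electronic energy above the reactant at its lowest located minimum at ωB97M-V/def2-TZVP//B3LYP-D3(BJ)/def2-SVP in the gas phase lies 8.2 kcal/mol under the calculated value. The other end of the step carries a reaction energy in electronic energy between the separate, relaxed molecules of the two sides at ωB97M-V/def2-TZVP//B3LYP-D3(BJ)/def2-SVP in the gas phase that comes to 18.0 kcal/mol. The blind forecast of 9.0 kcal/mol for the reaction energy in electronic energy between the separate, relaxed molecules of the two sides at ωB97M-V/def2-TZVP//B3LYP-D3(BJ)/def2-SVP in the gas phase lies 9.0 kcal/mol under the calculated value.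

Other levels can be applied to these structures unchanged. On the geometries optimised at B3LYP-D3(BJ)/def2-SVP, the saddle point's and those of the minima on both sides, the barrier in electronic energy above the reactant at its lowest located minimum in the gas phase comes to 46.5 kcal/mol at B3LYP-D3(BJ)/def2-SVP, 50.4 kcal/mol at M06-2X/6-311+G(d,p), 52.1 kcal/mol at M06-2X/6-31G(d), 50.2 kcal/mol at M06-2X/def2-TZVP and 51.2 kcal/mol at ωB97M-V/def2-TZVP. Each of these can also be read as a shift from the level that supplied the geometries. Going from B3LYP-D3(BJ)/def2-SVP to M06-2X/6-31G(d)//B3LYP-D3(BJ)/def2-SVP, in electronic energy in the gas phase, raises the barrier, counted from the reactant at its lowest located minimum, by 5.6 kcal/mol. In the same way, going from B3LYP-D3(BJ)/def2-SVP to M06-2X/6-311+G(d,p)//B3LYP-D3(BJ)/def2-SVP, in electronic energy in the gas phase, raises the barrier, counted from the reactant at its lowest located minimum, by 3.9 kcal/mol. The third such shift completes the series: going from B3LYP-D3(BJ)/def2-SVP to M06-2X/def2-TZVP//B3LYP-D3(BJ)/def2-SVP, in electronic energy in the gas phase, raises the barrier, counted from the reactant at its lowest located minimum, by 3.7 kcal/mol.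

One last set of shifts remains for the same barrier. Going from the gas phase to a conductor-like polarizable continuum model of acetonitrile at B3LYP-D3(BJ)/def2-SVP, in electronic energy, lowers the barrier, counted from the reactant at its lowest located minimum, by 2.5 kcal/mol, and going from the gas phase to the SMD (solvation model based on density) continuum model of acetonitrile at B3LYP-D3(BJ)/def2-SVP, in electronic energy, lowers the barrier, counted from the reactant at its lowest located minimum, by 2.3 kcal/mol. Going from the gas phase to a conductor-like polarizable continuum model of toluene at B3LYP-D3(BJ)/def2-SVP, in electronic energy, lowers the barrier, counted from the reactant at its lowest located minimum, by 1.3 kcal/mol, while going from the gas phase to the SMD (solvation model based on density) continuum model of toluene at B3LYP-D3(BJ)/def2-SVP, in electronic energy, moves the barrier, counted from the reactant at its lowest located minimum, by 0.4 kcal/mol, which counts as about the same.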